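The forecaster's first thought on seeing the structures was that one five-membered ring would come apart. The step as drawn is `O=[c:2]1[o:5][c:6](-c2ccoc2)[n:7][n:9]1C1CC1>>O=[C:2]=[O:5].c1cc([C:6]#[N+:7][N-:9]C2CC2)co1`. As drawn, from left to right, this step is a loss of carbon dioxide from a 1,3,4-oxadiazol-2(3H)-one to a nitrile imine.

On the left side, the ring holds C2, O5, C6, N7 and N9. C2 bears the exocyclic oxygen and is bonded to O5 and N9. C6 bears the furyl group and is bonded to O5 and N7, and N9 bears the cyclopropyl group. On the right side, C2 and O5 stand in carbon dioxide with the exocyclic oxygen. C6, N7 and N9 form an open chain with the furyl group at one end and the cyclopropyl group at the other, drawn with a positive charge on N7 and a negative charge on N9. Two bonds break, C6-O5 and N9-C2.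

The forecaster reasoned that both ring bonds would have to be largely broken in one motion. It expected the product dipole to be a high-energy species. The forecaster argued that the stability of carbon dioxide should keep the step from being strongly uphill. It expected the furyl group on C6 to delocalize into the developing nitrile imine and to lower the barrier somewhat. It thought that the cyclopropyl group on N9 should have only a mild effect. The forecaster reasoned that C6-O5 was an ester-type carbon-oxygen bond. It argued that N9-C2 was an amide-type bond stabilised by donation from the nitrogen lone pair. C6-O5 should therefore be the more advanced in breaking. Both bonds should be clearly stretched at the transition state, and neither should be fully separated. The forecaster judged that the two bonds would be comparably broken at that point. It concluded that the transition state should therefore sit in the middle of the path.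

The energies come next. The setting, unless another is named: electronic energy, ωB97M-V/def2-TZVP//B3LYP-D3(BJ)/def2-SVP, the gas phase, with a barrier measured from the reactant at its lowest located minimum. The calculation gives a 60.3 kcal/mol barrier at ωB97M-V/def2-TZVP//B3LYP-D3(BJ)/def2-SVP in the gas phase, in electronic energy, above the reactant at its lowest located minimum. The blind forecast of 38.0 kcal/mol for the barrier in electronic energy above the reactant at its lowest located minimum at ωB97M-V/def2-TZVP//B3LYP-D3(BJ)/def2-SVP in the gas phase was 22.3 kcal/mol too low. For the two sides of the step it arrives at a reaction energy of 50.6 kcal/mol at ωB97M-V/def2-TZVP//B3LYP-D3(BJ)/def2-SVP in the gas phase, in electronic energy, between the separate, relaxed molecules of the two sides. At this level, the step is more strongly uphill than the forecaster expected. The saddle point carries a single imaginary frequency of 209i cm-1, and the path has a single stage.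

Geometry is the next question. The reactant ring has a C6-O5 distance of 1.36 Å at the reactant end of the path and an N9-C2 distance of 1.37 Å. The optimised saddle point has a C6-O5 distance of 2.47 Å at the transition state. The forecast of 2.05 Å for C6-O5 was 0.42 Å too short. On the nitrogen side of the ring, the same structure has an N9-C2 distance of 1.70 Å. The forecast of 1.80 Å for N9-C2 was 0.10 Å too long, which counts as a hit.

Next comes the bonding. By bond order is meant the Wiberg bond order in the IAO basis, by charge the IAO charge, at B3LYP-D3(BJ)/def2-SVP. The bond order of N9-C2 at the transition state, 0.57, is larger than that of C6-O5, 0.11. Among the atoms of the two fragments, the saddle point has a bond order of 2.08 for C6-N7 at the transition state, a bond order of 1.33 for N7-N9 and a bond order of 1.62 for C2-O5. The ring oxygen runs from -0.31 e on O5 at the reactant end of the path to -0.50 e on O5 at the transition state. Its carbon neighbour in the breaking bond runs from 0.30 e on C6 at the reactant end of the path to 0.15 e on C6 at the transition state. Of the stretching of the two breaking bonds in the imaginary mode, C6-O5 makes up 64%. The structure has a synchronicity of 0.72 at the transition state. C6-O5 is further along than N9-C2 at the transition state. C6-O5 stands at 90% of its change in bond order at the transition state, and N9-C2 stands at 51% of its change in bond order. The two bonds are less evenly broken than the forecaster expected. On average the two breaking bonds stand at 70% of their change in bond order. The blind forecast that the transition state would be central does not hold: the saddle point is late.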